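The bonds you have to make and break carry their atom labels in the drawing: `C[CH:5]=[CH2:8].FC(F)(F)c1cccc([C:6](=[O:1])[O:3][OH:10])c1>>C[C@@H:5]1[CH2:8][O:10]1.FC(F)(F)c1cccc([C:6]([OH:1])=[O:3])c1`. The step drawn here, read from left to right, is an epoxidation of an alkene by a peracid (the Prilezhaev reaction). What do you have on the left? The alkene `[CH2:8]=[CH:5]C` has its double bond between C5 and C8, and the peracid `[O:1]=[C:6]([O:3][OH:10])c1cccc(C(F)(F)F)c1` carries the chain in which C6 holds a double bond to O1 and a single bond to O3, with O3 joined to O10 and O10 joined to H10. On a benzene ring, the trifluoromethyl group stands meta to the carbon that bears C6. And on the right? You find the epoxide `C[C@@H:5]1[CH2:8][O:10]1`, a three-membered ring with one oxygen in it, and the carboxylic acid `[O:3]=[C:6]([OH:1])c1cccc(C(F)(F)F)c1`. Which oxygen ends up in the ring? It is O10: C8-O10 forms, C5-O10 forms, and O10-O3 breaks. Between the two carbons, C8-C5 drops to a single bond. Where does the hydrogen go? O10-H10 breaks and H10-O1 forms, which gives the acid its hydroxyl group on O1. At C6, C6-O1 drops to a single bond, and O3-C6 rises to a double bond. Now look at the two carbons of the new ring. C5 carries the methyl group and C8 is a methylene end, and you see C5 drawn in the epoxide with one definite configuration. Both reaction energies are taken between the separate, relaxed molecules of the two sides, the reactant side's energy being taken off the product side's; in this class two molecules become two others; geometries, harmonic frequencies and energies are all computed at B3LYP-D3(BJ)/def2-SVP in the gas phase. This step has an electronic reaction energy of -49.3 kcal/mol; with zero-point energy it stands at -47.5 kcal/mol: a correction of +1.8 kcal/mol. The correction is a change in zero-point energy, the energy that every vibration keeps even at absolute zero: the product side's less the reactant side's. For the 2,071 computed steps of whatever class in which two molecules become two others, the largest with 23 non-hydrogen atoms, the middle one of the corrections is +1.2 kcal/mol; four in five stay between -0.2 kcal/mol and +1.8 kcal/mol; for a step whose class is not counted, that gives: electronic reaction energy plus 1.2 kcal/mol, margin 1.4 kcal/mol. A step run backwards has the opposite correction, though, so that estimate holds only for steps like those counted. Narrowed to this class (503 counted steps) the median correction is +1.4 kcal/mol and four in five fall between +1.0 kcal/mol and +1.7 kcal/mol; this step's own correction lies over that range. On a further step of the class the estimate of the reaction energy with zero-point energy is its electronic reaction energy plus 1.4 kcal/mol, give or take 0.4 kcal/mol, as far as that range reaches from the median; such a margin covers the correction alone and says nothing of how accurate either reaction energy is. On this step, by the count of molecules alone, -49.3 kcal/mol plus 1.2 kcal/mol gives -48.1 kcal/mol, 0.6 kcal/mol from the computed -47.5 kcal/mol: inside the count's margin of 1.4 kcal/mol. The class's rule yields -49.3 kcal/mol plus 1.4 kcal/mol, that is -47.9 kcal/mol, and leaves 0.4 kcal/mol to the computed -47.5 kcal/mol: inside the class's margin of 0.4 kcal/mol; on this step the class's rule is the closer of the two; a step beyond the end of the class's range that lies nearer the median can still lie inside the class's margin, which is that range's longer side.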